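`[H]/N=[C:5]1\CC[NH:9]1.[CH2:8]=[CH2:1]`

Let us draw the ring of reacting atoms at the saddle point: four of them, C5, N9, C1 and C8. The amidine partner `[H]/N=[C:5]1\CC[NH:9]1` brings C5 and N9, which are bonded to each other inside its own small ring; C5 also carries the exocyclic imine nitrogen. Ethene, `[CH2:8]=[CH2:1]`, brings C1 and C8.

What has to happen to reach `N=[C:5]1CC[NH:9][CH2:1][CH2:8]1`? N9-C5 breaks. C8-C5 forms, and C1-N9 forms. C1-C8 drops to a single bond. So the two carbons of ethene are set between C5 and N9, and the ring of the amidine is enlarged by two members while the imine group stays where it is on C5. All of this is drawn as one step through one saddle point.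

The open question for us is the height of that saddle point, and then how the number depends on the level we ask. The convention goes on the board before any energy: what follows is electronic energy at B3LYP-D3(BJ)/def2-SVP in the gas phase wherever nothing else is named, with each barrier counted from the separated molecules. The geometries stem from that level, and every other level here is a single point on them.

How high is the barrier at the geometry's own level? For the insertion we obtain a barrier of 54.3 kcal/mol in electronic energy above the separated molecules at B3LYP-D3(BJ)/def2-SVP in the gas phase.

Now we keep the name of the functional and the basis set and leave out the dispersion term. What does that give? The calculation finds a barrier of 60.3 kcal/mol in electronic energy above the separated molecules at B3LYP/def2-SVP//B3LYP-D3(BJ)/def2-SVP in the gas phase. As a shift, set against B3LYP-D3(BJ)/def2-SVP, B3LYP/def2-SVP//B3LYP-D3(BJ)/def2-SVP raises the barrier, counted from the separated molecules, by 6.0 kcal/mol, both in electronic energy in the gas phase.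

Next on the board are the two levels with the triple-zeta basis set. One of them yields a barrier of 56.1 kcal/mol in electronic energy above the separated molecules at M06-2X/def2-TZVP//B3LYP-D3(BJ)/def2-SVP in the gas phase. Written as a difference, set against B3LYP-D3(BJ)/def2-SVP, M06-2X/def2-TZVP//B3LYP-D3(BJ)/def2-SVP raises the barrier, counted from the separated molecules, by 1.8 kcal/mol, both in electronic energy in the gas phase.

The other of the two returns a barrier of 55.8 kcal/mol in electronic energy above the separated molecules at ωB97M-V/def2-TZVP//B3LYP-D3(BJ)/def2-SVP in the gas phase. For this one, set against B3LYP-D3(BJ)/def2-SVP, ωB97M-V/def2-TZVP//B3LYP-D3(BJ)/def2-SVP raises the barrier, counted from the separated molecules, by 1.5 kcal/mol, both in electronic energy in the gas phase.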